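In `C[C:9]#[N+:2][O-:6].CC[C:5]#[C:8]C(=O)OC>>CC[c:5]1[o:6][n:2][c:9](C)[c:8]1C(=O)OC`, C9-C8 and O6-C5 have to be made, but what are the molecules on each side, and what becomes of the other bonds at the reacting atoms?

The step drawn here, read from left to right, is a 1,3-dipolar cycloaddition of a nitrile oxide to an alkyne.

C9-C8 joins the nitrile oxide carbon to the alkyne carbon that bears the ester group. O6-C5 joins the nitrile oxide oxygen to the other alkyne carbon, the one that bears the ethyl group. The first molecule on the left is acetonitrile oxide: a methyl group on C9, a triple bond C9-N2, and O6 attached to N2, with a formal positive charge on N2 and a formal negative charge on O6. Its partner is an alkyne, whose triple bond C8-C5 carries the methyl ester group on C8 and the ethyl group on C5. On the right stands a single molecule, an isoxazole, with a five-membered ring of O6, N2, C9, C8 and C5. As drawn, no bond breaks. The triple bonds C9-N2 and C8-C5 are ring bonds in the product, and the formal charges on N2 and O6 are gone.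

The energies are electronic, in the gas phase; one set of geometries, optimised at B3LYP-D3(BJ)/def2-SVP, serves both levels; each reaction energy is taken between the separate, relaxed molecules of the two sides. The reaction energy of this step is -80.6 kcal/mol at B3LYP/def2-SVP, -88.3 kcal/mol at B3LYP-D3(BJ)/def2-SVP; that is a shift of -7.7 kcal/mol. Among the 231 steps counted for this class, the shift has a median of -7.0 kcal/mol, eight of ten from -8.5 kcal/mol to -5.4 kcal/mol; this step, one of those counted, lies inside that span. Given a further step of the class, take 7.0 kcal/mol off the value at B3LYP/def2-SVP, and the result estimates its reaction energy at B3LYP-D3(BJ)/def2-SVP, give or take 1.6 kcal/mol, that span's farthest reach from its median; what the margin covers is the shift's spread among the counted steps, not the error of either level. Worked on this step, -80.6 kcal/mol less 7.0 kcal/mol makes -87.6 kcal/mol; the value computed at B3LYP-D3(BJ)/def2-SVP is -88.3 kcal/mol; 0.7 kcal/mol apart, inside the margin.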